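Study notes on one step, reaction as drawn: `O=[C:9]=[C:4](Cl)Cl.CC(C)(C)OC[C:6]#[CH:3]>>CC(C)(C)OC[C:6]1=[CH:3][C:4](Cl)(Cl)[C:9]1=O`.

Start with the groups. C4 carries two chlorines and is double-bonded to C9, and C9 carries the oxygen. On the other molecule, C3 is the terminal alkyne carbon with its hydrogen, and C6 carries a methylene that leads through an oxygen to a tert-butyl group. Partner A is `O=[C:9]=[C:4](Cl)Cl`, which bears C4 and C9, and partner B is `[CH:3]#[C:6]COC(C)(C)C`, which bears C3 and C6. As drawn, from left to right, this step is a [2+2] cycloaddition of a ketene with an alkyne to a cyclobutenone.

Two bonds form, C4-C3 and C9-C6, and each joins an atom of partner A to an atom of partner B. The product has a four-membered ring. C4-C9 drops to a single bond. C6 and C3 start out joined by a triple bond and share a double bond in the product.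

Open questions: do the two new bonds grow at one pace, or does one run ahead? Which partner hands over electrons? What does bending each partner cost?

For the bond analysis, charges are IAO charges and bond orders are Wiberg bond orders in the IAO basis, at B3LYP-D3(BJ)/def2-SVP. The optimised saddle point has lengths of 2.80 Å for C4-C3 and 1.74 Å for C9-C6 at the transition state. At the transition state, C4-C3 is less advanced than C9-C6. How far has each come? Here C9-C6 has made 53% of its change in bond order at the transition state, while C4-C3 has made 13% of its change in bond order. On average the two forming bonds stand at 33% of their change in bond order, and this is an early transition state. The motion across the saddle point carries a single imaginary frequency of 153i cm-1, and C9-C6 makes up 98% of the stretching of the two forming bonds in the imaginary mode.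

Now the electrons. Partner B has given up 0.28 e of charge at the transition state, and partner A has taken up 0.28 e of charge at the transition state. On the orbital side, the gap from the HOMO of partner B to the LUMO of partner A at B3LYP-D3(BJ)/def2-SVP, 4.6 eV, is smaller than the gap from the HOMO of partner A to the LUMO of partner B at B3LYP-D3(BJ)/def2-SVP, 7.2 eV.

Energies next: the level is ωB97M-V/def2-TZVP//B3LYP-D3(BJ)/def2-SVP in the gas phase, the energies are given in free energy (low modes after Grimme, 1 M) and a barrier is counted from the complex of the two partners, unless something else is named. What does the bending cost? The electronic distortion energy of partner B at B3LYP-D3(BJ)/def2-SVP in the gas phase, 6.2 kcal/mol, is smaller than that of partner A, 27.2 kcal/mol. Against that cost stands an electronic interaction energy of -23.6 kcal/mol between the two distorted partners at the transition state at B3LYP-D3(BJ)/def2-SVP in the gas phase.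

How high is the climb from the complex? The calculation gives a 22.4 kcal/mol barrier at ωB97M-V/def2-TZVP//B3LYP-D3(BJ)/def2-SVP in the gas phase, in free energy (low modes after Grimme, 1 M), above the complex of the two partners.

Where does the step end? At the ring, with a reaction energy of -48.2 kcal/mol at ωB97M-V/def2-TZVP//B3LYP-D3(BJ)/def2-SVP in the gas phase, in free energy (low modes after Grimme, 1 M), between the minima at the two ends of the path.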